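How high is the barrier of this one step? The reaction as drawn is `c1(C)c(O)c2C(N(C[CH:8]=[CH2:6])c3c(Oc2cc1OC)cc(c[c:9]3)O)=O>>c12c(C(=O)N3c4c(cc(O)c[c:9]4[C@@H:8]([CH2:6])C3)O1)c(c(C)c(c2)OC)O`. The reaction is a five-membered ring closure by an aryl radical onto an allyl group. What has to change can be read off the drawing. One bond forms, C8-C9, and no drawn bond breaks. C6-C8, double in the reactant, becomes a single bond, and in the product C6 is a methylene end carrying the unpaired electron. What sits next to the reacting atoms? C9 is the radical carbon of the aryl ring, with no hydrogen on it, and one of its neighbours bears the nitrogen. C8 is joined to a methylene group, and that methylene is bonded to the same nitrogen, which also carries the carbonyl group.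

Two things have to be known about the transition state. How far apart are C8 and C9 there, and how long is C6-C8? The optimised structure has C8-C9 at 2.33 Å at the saddle point, and the new bond appears in the product with a C8-C9 separation of 1.52 Å in the path's last minimum. For the double bond, the calculation gives C6-C8 at 1.32 Å at the start of the path, C6-C8 measuring 1.34 Å at the saddle and C6-C8 measuring 1.48 Å at the end of the path.

Only now does the energy come in. The energies and coordinates are those of OrbMol v2 (a neural network potential). From here on, counting starts at the minimum on the reactant side, with gas-phase electronic energy. How high is the climb? The step has a 2.1 kcal/mol barrier. And where does the step finish? The ring closure comes with a reaction energy of -34.2 kcal/mol between the two end minima. The path began from a single starting conformer. The potential approximates ωB97M-V with def2-TZVPD.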